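What could the forecaster see, and what not? It saw the two drawn structures, the bonds that change, and the question. It saw no number. I start from the same place.

The reactant is `N[c:1]1[n:3][nH][c:2](O)[cH:4]1`. It is a five-membered ring with two adjacent nitrogens. C1 carries the amino group. C2 carries the hydroxyl group. C4 sits between the two carbons. The product is `N[C:1]1=[CH:4][C:2]2(O)N[N:3]12`. One new bond appears in the drawing: C2-N3 forms. C2 and N3 both neighbour the ring nitrogen that bears hydrogen, so a three-membered ring closes. The other side holds C1, C4, C2 and N3, so a four-membered ring stands next to it. No bond breaks in the drawing.

Now the forecast. The forecaster reasoned that the cost would lie in giving up the cyclic pi system and in building two small rings that share the new bond. The forecaster thought that the amino and hydroxyl groups would give the product nothing to make up for that. On those grounds it expected a barrier of the size it associated with such ring closures across small heteroaromatic rings. The forecaster argued that the pi system should be disrupted before the new sigma bond could form. It expected a costly step, and it expected the transition state to look like the product. C2 and N3 should then already stand close to single-bond distance at the saddle point.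

I turn to the calculation, geometry first. On the shape of the path, the path runs in one stage. The calculation gives C2-N3 measuring 1.79 Å at the transition state, against C2-N3 measuring 1.47 Å at the product end of the path.

How far has the bond come in electronic terms? A word on the measures: the charges are IAO charges and the bond orders are of Wiberg's kind, in the IAO basis. The calculation gives a bond order of 0.49 for C2-N3 at the transition state, and C2-N3 has made 49% of its change in bond order. Around the ring the calculation gives a bond order of 1.01 for C2-C4, a bond order of 1.46 for C1-C4 and a bond order of 1.12 for C1-N3.

Next the charges on the two atoms that join. The calculation gives C2 with a charge of 0.28 e at the reactant end of the path and N3 with a charge of -0.32 e. At the saddle point it gives C2 with a charge of 0.46 e at the transition state and N3 with a charge of -0.41 e.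

Now the energies. The convention comes once: energies are given in electronic energy at B3LYP-D3(BJ)/def2-SVP in the gas phase, unless something else is named, and a barrier is counted from the minimum at the reactant end of the path. The calculation gives a barrier of 84.7 kcal/mol in electronic energy above the minimum at the reactant end of the path at B3LYP-D3(BJ)/def2-SVP in the gas phase. For the whole step the calculation gives a reaction energy of 76.2 kcal/mol in electronic energy between the minima at the two ends of the path at B3LYP-D3(BJ)/def2-SVP in the gas phase.

I go through the guesses one at a time. On the distance: the blind forecast of 1.78 Å for C2-N3 at the transition state came out 0.01 Å too short, which counts as a hit. On the place of the saddle point along the path: the blind forecast that the transition state would be late does not hold: this is a central transition state. On the height: the blind forecast of 68.0 kcal/mol for the barrier in electronic energy above the minimum at the reactant end of the path at B3LYP-D3(BJ)/def2-SVP in the gas phase came out 16.7 kcal/mol too low.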